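Student: The same open chain is written as closing to a four-membered ring in two ways; how high is each barrier, and which way does the molecule go?

Tutor: Start with what stands on the reacting atoms. The open chain is `C/[CH:3]=[C:7](/C)[CH:8]=[C:1](N)N`. C1 is one end of the chain of four carbons and carries two amino groups. C3 is the other end and carries a methyl group and a hydrogen. Between them lie C8, which bears only a hydrogen, and C7, which bears a methyl group. As drawn, C1-C8 and C7-C3 are double bonds and C7-C8 is the single bond that joins them.

Now the apparent fork. On path 1 the reaction is `C/[CH:3]=[C:7](/C)[CH:8]=[C:1](N)N>>C[CH:3]1[C:1](N)(N)[CH:8]=[C:7]1C`. The list of changes is shared by the two paths. C1-C3 forms and closes a ring of four atoms. C1-C8 drops to a single bond, C7-C3 drops to a single bond, and C7-C8 rises to a double bond. What separates the two drawings is the way C3 is written in the product: path 2 gives `CC1=CC(N)(N)[C@@H]1C`, with a stereodescriptor at that carbon, and path 1 gives `CC1=CC(N)(N)C1C`, with none. But the two paths are one and the same reaction, which gives both enantiomers, and any gap between their numbers comes only from the shapes of the structures computed, not from the hand or stereodescriptor drawn.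

What would one expect from the structures alone? The forecaster reasoned that C3 should be the only stereocentre of the product, because the two amino groups on C1 are identical. It reasoned that the product could then exist only as a pair of mirror images, which should have equal energies. The forecaster concluded that path 1 would be path 2 or its reflection, written without the descriptor. It held that no substituent could tell the two apart, so that any remaining gap should stem only from differently turned conformers.

Next, the transition states. The reacting atoms form a ring of four atoms on either path, and the calculation finds that the transition state is central in both paths. A word on the conventions for charges: the charges are IAO charges and the bond orders are of Wiberg's kind, in the IAO basis, at B3LYP-D3(BJ)/def2-SVP. With that settled, the two paths are about the same in the charge on C1 and the charge on C3, all at the transition state.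

Then the energies, for which the level is ωB97M-V/def2-TZVP//B3LYP-D3(BJ)/def2-SVP in the gas phase and the energies are given in electronic energy, unless something else is named; a barrier is counted from the minimum at the reactant end of the path. On the barriers, the blind forecast that the two barriers would come out about the same holds: the barrier in electronic energy above the minimum at the reactant end of the path at ωB97M-V/def2-TZVP//B3LYP-D3(BJ)/def2-SVP in the gas phase on path 1, 48.1 kcal/mol, and that on path 2, 48.1 kcal/mol, are about the same. For the gap itself, the calculation gives that the barrier in electronic energy above the minimum at the reactant end of the path at ωB97M-V/def2-TZVP//B3LYP-D3(BJ)/def2-SVP in the gas phase of path 2 and that of path 1 lie 0.0 kcal/mol apart, which counts as about the same. At the level of the geometry itself, the calculation gives a barrier of 46.7 kcal/mol in electronic energy above the minimum at the reactant end of the path at B3LYP-D3(BJ)/def2-SVP in the gas phase on path 1. Beside it stands a barrier of 46.7 kcal/mol in electronic energy above the minimum at the reactant end of the path at B3LYP-D3(BJ)/def2-SVP in the gas phase on path 2. At the far end of the ring closure, the reaction energy in electronic energy between the minima at the two ends of the path at ωB97M-V/def2-TZVP//B3LYP-D3(BJ)/def2-SVP in the gas phase on path 1, 13.8 kcal/mol, and that on path 2, 13.8 kcal/mol, are about the same. As for your question of which way the molecule goes, path 1 and path 2 are the same reaction, so there is no winner to name.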